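A: The forecaster could see the structures and the bonds that change, and it could see no energy, length or charge from the calculation.

B: Then show me the step it had in front of it.

A: The step is drawn like this: `COC(OC)[C:6]1([S@@:4](C)=[O:5])CC[CH2:7]1>>COC(OC)[C:6]1=[CH:7]CC1.C[S:4][OH:5]`.

B: Read the left side for me.

A: C6 is a member of a four-membered ring. It carries S4, which holds O5 and a methyl group, and it also carries a dimethoxymethyl group. C7 is its neighbour in the ring and holds H7.

B: And what must change?

A: H7-O5 forms, H7-C7 breaks and C6-S4 breaks, while C7-C6 rises to a double bond and S4-O5 drops to a single bond. The ring stays four-membered.

B: What do we call it?

A: The step drawn here, read from left to right, is a sulfoxide syn elimination.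

B: How did the forecaster reason from there?

A: The forecaster pictured one cyclic motion. It reasoned that O5 would pull H7 off C7 while C6-S4 let go. The forecaster argued that a fully substituted C6 should part with sulfur more cheaply as that bond stretched.

B: And what would work against that?

A: The forecaster argued that a double bond inside so small a ring would cost energy. It expected that cost to push the barrier above that of an open-chain sulfoxide. The forecaster judged that the nearly flat ring should reach the syn alignment easily.

B: Where did that leave the transition state?

A: The forecaster concluded that C6-S4 would be clearly stretched and that H7 would be partway across to O5. It expected both changes to be under way and neither to be complete, so the transition state should be central.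

B: Then to the calculation. How high is the climb?

A: The setting, unless another is named: electronic energy, M06-2X/def2-TZVP//B3LYP-D3(BJ)/def2-SVP, the gas phase, with a barrier measured from the reactant at its lowest located minimum. In the calculation, level after level on the same structures (the saddle point and the minima on both sides, from B3LYP-D3(BJ)/def2-SVP), the barrier in electronic energy above the reactant at its lowest located minimum in the gas phase reads 27.0 kcal/mol at B3LYP-D3(BJ)/def2-SVP, 34.6 kcal/mol at M06-2X/6-31G(d), 39.5 kcal/mol at ωB97M-V/def2-TZVP, 39.2 kcal/mol at ωB97X-D/def2-TZVP and 37.5 kcal/mol at M06-2X/def2-TZVP. The blind forecast of 32.0 kcal/mol for the barrier in electronic energy above the reactant at its lowest located minimum at M06-2X/def2-TZVP//B3LYP-D3(BJ)/def2-SVP in the gas phase proved 5.5 kcal/mol too low.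

B: What separates the two sides of the step?

A: The calculation has a reaction energy of 22.1 kcal/mol between the separate, relaxed molecules of the two sides, in electronic energy at M06-2X/def2-TZVP//B3LYP-D3(BJ)/def2-SVP in the gas phase.

B: Does a continuum of acetonitrile touch the barrier?

A: At B3LYP-D3(BJ)/def2-SVP, in electronic energy, a conductor-like polarizable continuum model of acetonitrile in place of the gas phase raises the barrier, counted from the reactant at its lowest located minimum, by 2.2 kcal/mol. At B3LYP-D3(BJ)/def2-SVP, in electronic energy, the SMD (solvation model based on density) continuum model of acetonitrile in place of the gas phase raises the barrier, counted from the reactant at its lowest located minimum, by 1.4 kcal/mol.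

B: Now the geometry. Begin with the bond that holds the migrating hydrogen.

A: The optimised structures have H7-C7 measuring 1.10 Å at the reactant end of the path and H7-C7 measuring 1.36 Å at the transition state. The forecast of 1.35 Å for H7-C7 proved 0.01 Å too short, which counts as a hit.

B: And the bond to sulfur?

A: Along the path the calculation has C6-S4 measuring 1.88 Å at the reactant end of the path and C6-S4 measuring 2.49 Å at the transition state. The forecast of 2.35 Å for C6-S4 proved 0.14 Å too short, which counts as a hit.

B: Where does the hydrogen stand on the oxygen side?

A: The saddle point has H7-O5 measuring 1.24 Å, and the path ends with H7-O5 measuring 0.98 Å at the product end of the path.

B: What do the electrons do meanwhile?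

A: Bond orders are Wiberg bond orders in the IAO basis and charges are IAO charges, at B3LYP-D3(BJ)/def2-SVP. Sulfur carries 1.01 e on S4 at the reactant end of the path, set against 0.60 e on S4 at the transition state. Oxygen carries -0.89 e on O5 at the reactant end of the path, set against -0.69 e on O5 at the transition state. The ring carbon that loses sulfur carries -0.12 e on C6 at the reactant end of the path, set against 0.01 e on C6 at the transition state.

B: And the bond orders at the saddle point?

A: The structure there carries H7-O5 with a bond order of 0.44, H7-C7 with a bond order of 0.44 and C6-S4 with a bond order of 0.34. The ring bond between the two carbons stands as C7-C6 with a bond order of 1.34. Set side by side, the bond order of C6-S4 at the transition state, 0.34, is smaller than that of H7-C7, 0.44.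

B: How far has each bond come on its own scale?

A: H7-O5 has covered 53% of the way to its product bond order at the transition state; H7-C7 has covered 55% of the way to its product bond order; C6-S4 has covered 58% of the way to its product bond order. On average the three forming and breaking bonds stand at 56% of their change in bond order. C6-S4 and H7-C7 are about equally far along at the transition state.

B: Is there any break along the way?

A: Along the path the bonds change in one stage. Along the path H7-C7 and H7-O5 change together.

B: What does all of that make the transition state?

A: The blind forecast that the transition state would be central holds: the transition state is central.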